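Which bonds change in the step `C[C:9](=[CH2:7])[CH-:8][N+:3]#[C:5]c1cccc(F)c1>>C[C:9]1=[CH:8][N:3]=[C:5](c2cccc(F)c2)[CH2:7]1`, and what barrier does it carry? C5 bears a meta-fluorophenyl group and is joined to N3 by a triple bond. N3 carries the formal positive charge. Its other neighbour, C8, has one hydrogen and carries the formal negative charge. C8 is bonded to C9, which bears a methyl group and is joined by a double bond to C7, a methylene end. As drawn, from left to right, this step is a 1,5-electrocyclisation of a C-vinyl nitrile ylide. The five atoms C5, N3, C8, C9 and C7 form an open chain in the reactant, with C5 and C7 at its two ends. The one bond that forms is C5-C7, between those ends. In the same step, C9-C7 drops to a single bond, C8-C9 rises to a double bond, and C5-N3 is drawn as a double bond in place of the triple bond. The product, `C[C:9]1=[CH:8][N:3]=[C:5](c2cccc(F)c2)[CH2:7]1`, is a neutral five-membered ring with neither formal charge. In it C7 is a ring methylene between C5 and C9, and C5 has three neighbours: N3, C7 and the aryl ring. Geometries from B3LYP-D3(BJ)/def2-SVP; on them electronic energies in the gas phase, barriers from the reactant at its lowest located minimum. This step's barrier reads 13.7 kcal/mol at M06-2X/def2-TZVP and 10.8 kcal/mol at ωB97M-V/def2-TZVP, a move by -2.9 kcal/mol. Its class, 73 steps computed alike, has a median of -2.8 kcal/mol for that change, with eight of ten from -3.2 kcal/mol to -2.6 kcal/mol: this step lies inside that span. For a next step computed alike expect the barrier at ωB97M-V/def2-TZVP within 0.4 kcal/mol of its barrier at M06-2X/def2-TZVP plus the class's median: it held in eight of ten or more of these steps. For this step the sum of 13.7 kcal/mol and the median is 10.9 kcal/mol; the barrier at ωB97M-V/def2-TZVP is 10.8 kcal/mol, 0.1 kcal/mol away, within the allowance; without the median the distance is 2.9 kcal/mol. This step is not among the 73 steps counted.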